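Start with the ring in `CCCc1ccc(-[c:5]2[n:7][s:4][c:6](=O)[o:1]2)s1`. It has five members, running O1, C5, N7, S4, C6 and back to O1. C5 carries a thiophene ring, which in turn bears a propyl chain. C6 carries the carbonyl oxygen and sits between S4 and O1. The whole reaction as drawn is `CCCc1ccc(-[c:5]2[n:7][s:4][c:6](=O)[o:1]2)s1>>CCCc1ccc([C:5]#[N+:7][S-:4])s1.O=[C:6]=[O:1]`.

As drawn, from left to right, this step is a loss of carbon dioxide from a 1,3,4-oxathiazol-2-one to a nitrile sulfide.

Two ring bonds break, C5-O1 and S4-C6. The right side draws C5-N7 as a triple bond, with a formal plus charge on N7 and a formal minus charge on S4. C6-O1 rises to a double bond in the carbon dioxide that leaves.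

What should that cost? The forecaster pictured the two breaks as one event. It thought C6 should need little more than to straighten toward the linear product. The forecaster reasoned that the thiophene ring on C5 should spread the charge building up at C5-O1 and so ease the barrier a bit. It reasoned that the ring's own stabilisation would be gone before the triple bond is fully formed, which should keep the barrier up. Carbon dioxide should be a strong gain for the energy of the whole step. The forecaster judged that the nitrile sulfide would be a high-energy product, and that the lost ring would count against the step too. The forecaster concluded that the step would end uphill, with conjugation to the thiophene ring keeping the cost in check.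

The height of the climb is the next question. Barriers are counted from the reactant at its lowest located minimum; unless something else is named they are given in electronic energy, in the gas phase, at ωB97M-V/def2-TZVP//B3LYP-D3(BJ)/def2-SVP. The calculation finds a barrier in electronic energy above the reactant at its lowest located minimum at ωB97M-V/def2-TZVP//B3LYP-D3(BJ)/def2-SVP in the gas phase that comes to 41.4 kcal/mol. The blind forecast of 32.0 kcal/mol for the barrier in electronic energy above the reactant at its lowest located minimum at ωB97M-V/def2-TZVP//B3LYP-D3(BJ)/def2-SVP in the gas phase came out 9.4 kcal/mol too low.

Other methods can be tried on the same geometries. The barrier in electronic energy above the reactant at its lowest located minimum in the gas phase, always with the saddle point and the minima on both sides as optimised at B3LYP-D3(BJ)/def2-SVP, comes to 33.6 kcal/mol at B3LYP-D3(BJ)/def2-SVP, 33.0 kcal/mol at B3LYP-D3(BJ)/def2-TZVP, 37.9 kcal/mol at M06-2X/6-311+G(d,p) and 41.4 kcal/mol at ωB97M-V/def2-TZVP. Staying with the same functional, in electronic energy in the gas phase, the change from B3LYP-D3(BJ)/def2-SVP to B3LYP-D3(BJ)/def2-TZVP//B3LYP-D3(BJ)/def2-SVP moves the barrier, counted from the reactant at its lowest located minimum, by 0.6 kcal/mol, which counts as about the same. Changing the functional as well, in electronic energy in the gas phase, the change from B3LYP-D3(BJ)/def2-SVP to M06-2X/6-311+G(d,p)//B3LYP-D3(BJ)/def2-SVP raises the barrier, counted from the reactant at its lowest located minimum, by 4.3 kcal/mol.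

Solvent comes in last, through two continuum treatments of each of two solvents. Going from the gas phase to a conductor-like polarizable continuum model of acetonitrile at B3LYP-D3(BJ)/def2-SVP, in electronic energy, lowers the barrier, counted from the reactant at its lowest located minimum, by 1.4 kcal/mol, and going from the gas phase to the SMD (solvation model based on density) continuum model of acetonitrile at B3LYP-D3(BJ)/def2-SVP, in electronic energy, lowers the barrier, counted from the reactant at its lowest located minimum, by 1.3 kcal/mol. The second solvent gets the same two treatments: going from the gas phase to a conductor-like polarizable continuum model of toluene at B3LYP-D3(BJ)/def2-SVP, in electronic energy, moves the barrier, counted from the reactant at its lowest located minimum, by 0.7 kcal/mol, which counts as about the same, and going from the gas phase to the SMD (solvation model based on density) continuum model of toluene at B3LYP-D3(BJ)/def2-SVP, in electronic energy, moves the barrier, counted from the reactant at its lowest located minimum, by 0.9 kcal/mol, which counts as about the same.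

Now for where the step leads. The path ends with a reaction energy of 17.6 kcal/mol in electronic energy between the minima at the two ends of the path at ωB97M-V/def2-TZVP//B3LYP-D3(BJ)/def2-SVP in the gas phase. The geometry's own level gives a reaction energy of 7.8 kcal/mol in electronic energy between the minima at the two ends of the path at B3LYP-D3(BJ)/def2-SVP in the gas phase. The separated products show a reaction energy of 21.8 kcal/mol in electronic energy between the separate, relaxed molecules of the two sides at ωB97M-V/def2-TZVP//B3LYP-D3(BJ)/def2-SVP in the gas phase. The blind forecast of 8.0 kcal/mol for the reaction energy in electronic energy between the separate, relaxed molecules of the two sides at ωB97M-V/def2-TZVP//B3LYP-D3(BJ)/def2-SVP in the gas phase came out 13.8 kcal/mol too low.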